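Notes to self on the addition of `[CH2:2]=[C:4](C)[NH2:5]` to `N[CH:1]=[O:3]`. The forecaster could see the two drawn structures, the product `[H]/N=C(\C)CC(N)O`, the list of bonds that change, and the method and medium. It could see none of the calculated energies, lengths or bond orders.

What the drawings say: partner A is `[CH2:2]=[C:4](C)[NH2:5]`, which bears C2, C4, N5 and H5, and partner B is `N[CH:1]=[O:3]`, which bears C1 and O3. C1-C2 forms and O3-H5 forms, while N5-H5 breaks. C2-C4 drops to a single bond, C4-N5 rises to a double bond, and C1-O3 drops to a single bond. The six reacting atoms close a ring at the transition state, with H5 passing from nitrogen to oxygen.

Now the reasoning of the forecast. The forecaster reasoned that the lone pair on N5 pushes electron density onto C2, which it thought made partner A a strong carbon nucleophile. It reasoned that the amino group on C1 donates into the carbonyl group, so that C1 should be a weak electrophile, and it mistakenly inferred that O3 should take up the migrating hydrogen without much eagerness, when that donation in fact makes O3 more basic. Weighing a good nucleophile against a poor electrophile, the forecaster expected a barrier in the middle of the range for neutral cyclic additions of this kind. For the hydrogen, the forecaster pictured H5 roughly midway between N5 and O3. It expected H5 to stay somewhat closer to nitrogen, since it thought that the carbon-carbon bond would run in front and the proton would come after. The forecaster assumed that making and breaking would both be about midway, so it guessed a central transition state.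

Next, what the calculation gives for the geometry. The saddle point shows lengths of 1.92 Å for C1-C2 and 1.33 Å for O3-H5 and 1.18 Å for N5-H5 at the transition state. For reference, the path has N5-H5 measuring 1.02 Å at the reactant end of the path, and O3-H5 measuring 0.98 Å at the product end of the path. The saddle point carries a single imaginary frequency of 955i cm-1, and of the stretching of the three forming and breaking bonds in the imaginary mode, O3-H5 makes up 58%.

A word on definitions: by bond order is meant the Wiberg bond order in the IAO basis, by charge the IAO charge, at B3LYP-D3(BJ)/def2-SVP. On how far each bond has come, C1-C2 has made 59% of its change in bond order at the transition state, and O3-H5 has made 38% of its change in bond order. For the bond that breaks, N5-H5 has made 38% of its change in bond order. Over all three, the three forming and breaking bonds have made 45% of their change in bond order on average. The calculation also finds that partner A has given up 0.25 e of charge at the transition state.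

Then the energy. The convention: barriers are counted from the separated molecules; unless something else is named they are given in electronic energy, in the gas phase, at M06-2X/def2-TZVP//B3LYP-D3(BJ)/def2-SVP. The calculation gives a barrier of 25.7 kcal/mol in electronic energy above the separated molecules at M06-2X/def2-TZVP//B3LYP-D3(BJ)/def2-SVP in the gas phase.

The verdicts, item by item. On the height: the blind forecast of 24.0 kcal/mol for the barrier in electronic energy above the separated molecules at M06-2X/def2-TZVP//B3LYP-D3(BJ)/def2-SVP in the gas phase came out 1.7 kcal/mol too low, which counts as a hit. On the bond to oxygen: the blind forecast of 1.30 Å for O3-H5 at the transition state came out 0.03 Å too short, which counts as a hit. On the bond to nitrogen: the forecast of 1.20 Å for N5-H5 came out 0.02 Å too long, which counts as a hit. On the place of the saddle point along the path: the blind forecast that the transition state would be central holds: the saddle point is central.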